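`N[c:4]1[n:9][c:6](CO)o[cH:5]1`

Let us start at the board with the bonds. C6-C5 forms, and it is the one new bond of this step. Around it, as drawn, C4-C5 drops to a single bond, C4-N9 rises to a double bond, and C6-N9 drops to a single bond. Nothing breaks.

We draw the reactant `N[c:4]1[n:9][c:6](CO)o[cH:5]1`: a five-membered ring holding one oxygen and N9, with an amino group on C4 and a hydroxymethyl group on C6. C5 carries a hydrogen and is bonded to the ring oxygen, and so is C6. Joining C6 to C5 therefore closes a small ring across that oxygen, and we arrive at the bicyclic product `N[C:4]1=[N:9][C:6]2(CO)O[CH:5]21`, in which a three-membered ring and a four-membered ring share the new bond. At the saddle point the reacting atoms C5 and C6 form a ring of three atoms with the bridging oxygen.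

The saddle point and the minima on both sides of it were optimised at B3LYP-D3(BJ)/def2-SVP in the gas phase; the other levels are single points on those geometries. So our questions are these. How high is the climb to this ring closure? How much does that number move when we leave out the dispersion term? How much does it move when we go over to ωB97M-V/def2-TZVP?

Before any energy goes on the board, we fix our convention: unless something else is named, an energy here is an electronic energy at B3LYP-D3(BJ)/def2-SVP in the gas phase, and a barrier is counted from the minimum at the reactant end of the path.

We take the shifts before the barriers themselves, and we begin with the dispersion correction. Here, at B3LYP-D3(BJ)/def2-SVP, in electronic energy, the D3(BJ) dispersion term moves the barrier, counted from the minimum at the reactant end of the path, by 0.1 kcal/mol, which counts as about the same.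

Next we change the level on the same set of structures. In the calculation, set against B3LYP-D3(BJ)/def2-SVP, ωB97M-V/def2-TZVP//B3LYP-D3(BJ)/def2-SVP lowers the barrier, counted from the minimum at the reactant end of the path, by 3.3 kcal/mol, both in electronic energy in the gas phase.

Now we write the barriers side by side: with the saddle point and the minima on both sides kept as optimised at B3LYP-D3(BJ)/def2-SVP, the barrier in electronic energy above the minimum at the reactant end of the path in the gas phase comes to 82.6 kcal/mol at B3LYP-D3(BJ)/def2-SVP, 82.7 kcal/mol at B3LYP/def2-SVP and 79.3 kcal/mol at ωB97M-V/def2-TZVP.

That leaves the other end of the path, the energy of the bicyclic product against the reactant, taken through the levels in the same order. At the geometry's own level the calculation finds a 58.1 kcal/mol reaction energy in electronic energy between the minima at the two ends of the path at B3LYP-D3(BJ)/def2-SVP in the gas phase. With the dispersion term left out we have a 58.0 kcal/mol reaction energy in electronic energy between the minima at the two ends of the path at B3LYP/def2-SVP//B3LYP-D3(BJ)/def2-SVP in the gas phase. The third entry on our board is a 53.4 kcal/mol reaction energy in electronic energy between the minima at the two ends of the path at ωB97M-V/def2-TZVP//B3LYP-D3(BJ)/def2-SVP in the gas phase.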